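`COC(=O)CC[C:4](=[O:2])[CH2:7][SiH3:5]>>COC(=O)CC[C:4]([O:2][SiH3:5])=[CH2:7]`

`FC(F)C[C:4](=[O:2])[CH2:7][SiH3:5]>>FC(F)C[C:4]([O:2][SiH3:5])=[CH2:7]`

As drawn, from left to right, either reaction is a 1,3-shift of a silyl group from carbon to oxygen.

The single change between the two structures is one group on the side chain: the (methoxycarbonyl)methyl member carries a (methoxycarbonyl)methyl group at the position where the difluoromethyl member carries a difluoromethyl group. Each reactant is a ketone with carbonyl carbon C4 and carbonyl oxygen O2. On one side, C4 is bonded to the methylene carbon C7, which bears the silyl group through Si5. On the other side, C4 is bonded to another methylene carbon, and this carbon bears the changed group. That group thus sits further off from the reacting atoms, with one methylene carbon between it and C4. In the (methoxycarbonyl)methyl member, it ends in a methyl ester; in the difluoromethyl member, both fluorine atoms stand on one carbon. The same bonds change in both reactions. The Si5-O2 bond forms and the Si5-C7 bond breaks. The C7-C4 bond rises to a double bond, and the C4-O2 bond drops to a single bond. Each product is a silyl enol ether: O2 carries the silyl group, and C7 is a terminal methylene carbon double-bonded to C4.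

Every barrier below is an electronic energy in the gas phase; both levels are asked on one set of geometries, optimised at B3LYP-D3(BJ)/def2-SVP; which barrier is the lower is said only for gaps over 1.0 kcal/mol; for either member a barrier is the height above the reactant at its lowest located minimum.

At B3LYP-D3(BJ)/def2-SVP the calculation gives 32.2 kcal/mol for the (methoxycarbonyl)methyl member and 33.2 kcal/mol for the difluoromethyl member; at 1.0 kcal/mol apart the two are too close to call.

At B3LYP-D3(BJ)/def2-TZVP the barrier is 29.5 kcal/mol for the (methoxycarbonyl)methyl member and 30.9 kcal/mol for the difluoromethyl member, a gap of 1.4 kcal/mol with the (methoxycarbonyl)methyl member as the lower.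

With the change of level the (methoxycarbonyl)methyl member's barrier moves by -2.7 kcal/mol and the difluoromethyl member's by -2.3 kcal/mol: the gap (the difluoromethyl member's barrier less the (methoxycarbonyl)methyl member's) goes from +1.0 kcal/mol to +1.4 kcal/mol and so moves by 0.4 kcal/mol.

For the 196 pairs counted in this class, which 185 reactions make up, a single barrier moves by a median of 1.6 kcal/mol, the gap of a pair by a median of 0.4 kcal/mol, signs left aside; eight of ten gaps keep within 0.7 kcal/mol; 127 of the pairs have a gap that is called at B3LYP-D3(BJ)/def2-SVP: at B3LYP-D3(BJ)/def2-TZVP the order is kept in 115 of these, turned round in none and too close to call in 12; this pair is among those counted.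

For a further pair of this class, take the gap at B3LYP-D3(BJ)/def2-SVP as the estimate of the gap at B3LYP-D3(BJ)/def2-TZVP, usually to within 0.7 kcal/mol; against a gap's 0.4 kcal/mol, a barrier's own median move is 1.6 kcal/mol: twice as much or more; these numbers are on the change of level alone, not on how true either level is.

This pair's gap moves by 0.4 kcal/mol, within the 0.7 kcal/mol that eight of ten keep; at B3LYP-D3(BJ)/def2-SVP the two are too close to call; at B3LYP-D3(BJ)/def2-TZVP the (methoxycarbonyl)methyl member has the lower barrier.

How often such an estimate holds was counted on some computed cases of the class; for further cases it may hold less often.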